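How high is the barrier on each of the two ways in which the nitrone `C1CC1[N+:7](=[CH2:2])[O-:3]` can add across the triple bond of the alkyne `COC(=O)C[C:6]#[CH:1]`, and how far apart do those barriers lie?

Begin with what sits on the reacting atoms. The nitrone carbon C2 carries two hydrogens and no other group. Its neighbour N7 bears the cyclopropyl group and is bonded to O3; N7 is drawn with the positive charge and O3 with the negative one. On the alkyne, C1 carries a single hydrogen. The other alkyne carbon, C6, carries a methylene group, and that methylene joins it to the ester group, so the ester group is not attached to the triple bond directly.

C2 and O3 must each find a new partner on the alkyne, and the two alkyne carbons differ, so there are two ways of pairing them. In both, two new bonds close a five-membered ring of C1, C6, O3, N7 and C2, while C1-C6 drops from a triple to a double bond and C2-N7 drops to a single bond. On the path called substituted carbon at carbon, drawn as `C1CC1[N+:7](=[CH2:2])[O-:3].COC(=O)C[C:6]#[CH:1]>>COC(=O)C[C:6]1=[CH:1][O:3][N:7](C2CC2)[CH2:2]1`, C2-C6 and O3-C1 form. On the path called substituted carbon at oxygen, drawn as `C1CC1[N+:7](=[CH2:2])[O-:3].COC(=O)C[C:6]#[CH:1]>>COC(=O)C[C:6]1=[CH:1][CH2:2][N:7](C2CC2)[O:3]1`, C2-C1 and O3-C6 form.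

From the structures alone, a forecaster would start with the ester group. The forecaster reasoned that the methylene would cut it off from the triple bond and leave it a mild pull at a distance. It expected the alkyne to behave much like a simple alkyl-substituted terminal alkyne. The forecaster argued that the filled orbital of the nitrone would interact chiefly with the empty orbital of the alkyne. It expected the larger coefficient of the one on C2 and of the other on C1, but it was mistaken about the nitrone, whose filled orbital has its larger coefficient on the oxygen, O3. The forecaster reasoned that large should meet large, which on that mistaken premise would put C2 onto C1 and O3 onto C6. It thought that the rival pairing would press the ester arm against the substituent on nitrogen (probably wrongly, as the arm ends up the same number of bonds from N7 in either pairing), and, on its premise about C2, that the rival would also mismatch the coefficients. The forecaster expected that the substituted carbon at oxygen path would have the lower barrier, and it guessed a size for that gap.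

Unless something else is named, an energy here is an electronic energy at ωB97M-V/def2-TZVP on geometries from B3LYP-D3(BJ)/def2-SVP in the gas phase and a barrier is counted from the separated molecules. The barriers first. The blind forecast that the substituted carbon at oxygen path would have the lower barrier holds: the barrier in electronic energy above the separated molecules at ωB97M-V/def2-TZVP//B3LYP-D3(BJ)/def2-SVP in the gas phase on the substituted carbon at carbon path, 12.9 kcal/mol, is higher than that on the substituted carbon at oxygen path, 11.3 kcal/mol. The blind forecast of 3.0 kcal/mol for the gap by which the substituted carbon at oxygen path would lie below the other, both barriers taken in electronic energy above the separated molecules at ωB97M-V/def2-TZVP//B3LYP-D3(BJ)/def2-SVP in the gas phase, came out 1.4 kcal/mol too large, which counts as a hit.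

Set side by side, the barrier in electronic energy above the separated molecules at ωB97M-V/def2-TZVP//B3LYP-D3(BJ)/def2-SVP in the gas phase of the substituted carbon at carbon path lies 1.6 kcal/mol above that of the substituted carbon at oxygen path. With the two barriers in place, the substituted carbon at oxygen path is favoured over the substituted carbon at carbon path, of the paths computed.

Now the saddle points, where the reacting atoms form a ring of five atoms. The optimised structures show C2-C6 at 2.14 Å and O3-C1 at 2.11 Å at the transition state of the substituted carbon at carbon path, and the rival saddle point has C2-C1 at 2.12 Å and O3-C6 at 2.17 Å at the transition state of the substituted carbon at oxygen path. For the progress of the bonds, the bond orders are of Wiberg's kind, in the IAO basis, at B3LYP-D3(BJ)/def2-SVP. How far have the forming bonds come? The mean share of their change in bond order that the two forming bonds have made at the transition state of the substituted carbon at oxygen path, 32%, and that at the transition state of the substituted carbon at carbon path, 34%, are about the same. On the position of these saddle points along the path, the transition state is early in both paths. Turning to the synchronicity, the synchronicity at the transition state of the substituted carbon at oxygen path, 0.84, is smaller than that at the transition state of the substituted carbon at carbon path, 0.91.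

For the two products, the reaction energy in electronic energy between the separate, relaxed molecules of the two sides at ωB97M-V/def2-TZVP//B3LYP-D3(BJ)/def2-SVP in the gas phase on the substituted carbon at carbon path, -52.6 kcal/mol, is higher than that on the substituted carbon at oxygen path, -54.5 kcal/mol. A last comparison concerns the barriers once more. The barrier in electronic energy above the separated molecules at B3LYP-D3(BJ)/def2-SVP in the gas phase on the substituted carbon at carbon path, 7.6 kcal/mol, is higher than that on the substituted carbon at oxygen path, 5.4 kcal/mol.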